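`CO[C:6]([O:2][CH2:1][C:9](c1ccccc1Cl)=[CH2:4])=[S:8]`

S8-C4 to be made, O2-C1 to be broken: these are the bonds at stake in `CO[C:6]([O:2][CH2:1][C:9](c1ccccc1Cl)=[CH2:4])=[S:8]>>CO[C:6](=[O:2])[S:8][CH2:4][C:9](c1ccccc1Cl)=[CH2:1]`. The step drawn here, read from left to right, is a [3,3] rearrangement of an O-allylic thiono compound to the S-allylic thiolo compound, drawn as one step.

On the reactant side, the carbon C6 has three partners: a methoxy group, the sulfur S8 by a double bond, and the oxygen O2 by a single bond. O2 is bonded to the methylene carbon C1, and C1 is bonded to C9. C9 is an alkene carbon with a double bond to the terminal methylene carbon C4, and it also bears a phenyl ring with one chlorine, on the ring carbon ortho to the point of attachment. Each of the two carbons in the bonds at stake, C1 and C4, carries two hydrogens, and neither has any other substituent.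

On the product side, C6 is a carbonyl carbon with O2 as its carbonyl oxygen: C6-O2 rises to a double bond, and S8-C6 drops to a single bond. The sulfur S8 now links C6 to the methylene carbon C4, which is bonded to C9. In the three-carbon unit, C1-C9 rises to a double bond and C9-C4 drops to a single bond, and C1 is the terminal methylene carbon of the product. The reacting atoms C6, O2, C1, C9, C4 and S8 form a ring of six atoms, a chair at the transition state.

Reaction energies are differences between the reactant and the product, each at its lowest located minimum; the comparison is of electronic energies in the gas phase; only the level of the energy changes: the geometries are those of B3LYP-D3(BJ)/def2-SVP. This step's reaction energy reads -17.8 kcal/mol at M06-2X/def2-TZVP and -19.9 kcal/mol at ωB97M-V/def2-TZVP; that is a shift of -2.1 kcal/mol. For this class (344 counted steps), the shift has its median at -1.4 kcal/mol; -1.8 kcal/mol to -1.1 kcal/mol holds eight of ten; this step, one of those counted, lies under that span. On a further step of the class, take 1.4 kcal/mol off its reaction energy at M06-2X/def2-TZVP to estimate the one at ωB97M-V/def2-TZVP; the margin is 0.4 kcal/mol (how far the span above reaches from its median); that margin is on the change of level alone. Worked on this step, -17.8 kcal/mol less 1.4 kcal/mol makes -19.2 kcal/mol, against -19.9 kcal/mol at ωB97M-V/def2-TZVP, 0.7 kcal/mol away, outside the margin.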